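The reaction under discussion, `CCO[C:8]1=[CH:9][CH:6]=[CH:5][C@@H:1]1[SiH:2](C)C>>CCO[C:8]1=[CH:1][C@@H:5]([SiH:2](C)C)[CH:6]=[CH:9]1`, starts from a five-membered carbon ring in which a dimethylsilyl group sits on C1 and an ethoxy group sits on C8, a ring neighbour of C1. C1 also carries one hydrogen and is the one ring atom that has no double bond. C8 is doubly bonded to C9, and C5 and C6 share the other ring double bond. C5, the remaining ring neighbour of C1, bears one hydrogen in the reactant, and so do C6 and C9. The silicon atom bears two methyl groups and one hydrogen, and these stay on it throughout the reaction as drawn.

Setting the two sides next to each other, the product has the silicon on C5. Si2-C5 forms and Si2-C1 breaks, so the silyl group passes from one ring carbon to the adjacent one. The ring double bonds change places with it: C1-C8 rises to a double bond and C6-C9 rises to a double bond, while C5-C6 drops to a single bond and C9-C8 drops to a single bond. C5 is now the ring carbon with no double bond, holding silicon and one hydrogen. The ethoxy group stays on C8, whose double-bond partner is now C1 where the reactant had C9. The product ring is again five-membered, and no atom leaves it. How high is the barrier to this exchange of silicon between neighbouring carbons?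

Energies are electronic, at B3LYP-D3(BJ)/def2-SVP; the barrier is counted from the minimum at the reactant end of the path; each number in a solvent rests on single points at the gas-phase geometries and is set against the gas phase; 0.5 kcal/mol or less counts as about the same. The calculation finds a barrier of 17.7 kcal/mol in the gas phase. In the conductor-like model acetonitrile lowers the barrier by 0.3 kcal/mol and toluene lowers it by 0.1 kcal/mol: both count as about the same as in the gas phase. In SMD acetonitrile lowers the barrier by 0.4 kcal/mol and toluene lowers it by 0.3 kcal/mol: both count as about the same as in the gas phase. For each solvent the two continuum models, the conductor-like one and SMD, give barriers within 0.5 kcal/mol of each other. By charge is meant the IAO charge. The labelled atoms are the five ring carbons C1, C5, C6, C8 and C9 and the silicon Si2, and the bonds that change at them are Si2-C5, which forms, Si2-C1, which breaks, C1-C8 and C6-C9, which rise to double bonds, and C5-C6 and C9-C8, which drop to single bonds. The labelled atoms bear about as much charge, whatever its sign, at the transition state as at the reactant end of the path. Take 100 steps computed alike whose labelled atoms bear about as much charge, signs aside, at the transition state: acetonitrile in the conductor-like model lowers the barrier in 48 of them, leaves it about the same in 35 and raises it in 17; this step is among the 35 with about the same barrier; in SMD acetonitrile leaves this step's barrier about the same.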